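The starting material `[CH:3]#[C:1][c:7]1[cH:8]cco1` is a furan that carries an ethynyl group on C7, the ring carbon next to the oxygen. C7 is joined to C1, C1 is triply bonded to C3, and C3 holds the terminal hydrogen H3. On the other side of C7 sits C8, a ring carbon with one hydrogen of its own. In the product `[C-:3]#[C:1][C:7]1=[O+]C=C[CH2:8]1` H3 has moved: C3-H3 breaks and C8-H3 forms. C8 then bears two hydrogens, C3 is drawn with a negative charge, and the ring oxygen is drawn with a positive charge and a double bond to C7. The atoms H3, C3, C1, C7 and C8 make up a ring of five at the transition state.

What would one expect from these drawings alone? The forecaster reasoned that a transfer hinging on one hydrogen should pass through one saddle point in one go. It reasoned that the product, with its separated charges and its disrupted ring, should lie far above the reactant, so the transition state should look like the product and come late. The forecaster thought that the acetylenic hydrogen is the most acidic one present, and it expected the loss of C3-H3 to run ahead of the gain of C8-H3. For the barrier the forecaster expected a very high value, only slightly above the energy of the product.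

Now to the path itself, and two conventions are needed for it. On the energies, what follows is electronic energy at B3LYP-D3(BJ)/def2-SVP in the gas phase wherever nothing else is named, with each barrier counted from the minimum at the reactant end of the path. On the bonds, charges are IAO charges and bond orders are Wiberg bond orders in the IAO basis.

The thing to watch is H3 and its two carbon partners. On the reactant side the calculation finds that at 24% of the stretch of the path in which the bonds change the electronic energy at B3LYP-D3(BJ)/def2-SVP in the gas phase is 94.3 kcal/mol above the minimum at the reactant end of the path, with C8-H3 at 1.69 Å (bond order 0.16), C3-H3 at 1.20 Å (0.75). Where does the top of the hill stand? By the calculation, the transition state lies at 43% of the stretch of the path in which the bonds change. There the calculation gives a barrier of 101.7 kcal/mol in electronic energy above the minimum at the reactant end of the path at B3LYP-D3(BJ)/def2-SVP in the gas phase, and beside it, on the same geometry, a barrier of 99.2 kcal/mol in electronic energy above the minimum at the reactant end of the path at ωB97M-V/def2-TZVP//B3LYP-D3(BJ)/def2-SVP in the gas phase. On the height, the blind forecast of 78.0 kcal/mol for the barrier in electronic energy above the minimum at the reactant end of the path at B3LYP-D3(BJ)/def2-SVP in the gas phase came out 23.7 kcal/mol too low.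

On the position of the saddle point, the blind forecast that the transition state would be late does not hold: judged by how far the bond changes have come, the transition state is central.

Do the two bonds to H3 change one after the other? The calculation says that C3-H3 is half changed at 42% of the stretch of the path in which the bonds change, and that C8-H3 is half changed at 45% of that stretch. On the sequence, the blind forecast that C3-H3 would change before C8-H3 along the path stays open: the calculation does not settle it.

What remains is the product side, where the question is how H3 sits between C8 and C3 once the transfer is close to its end. The calculation finds that at 96% of the stretch of the path in which the bonds change the electronic energy at B3LYP-D3(BJ)/def2-SVP in the gas phase is 84.6 kcal/mol above the minimum at the reactant end of the path, with C8-H3 at 1.11 Å (bond order 0.85), C3-H3 at 2.07 Å (0.05). At this level, then, the transition state lies further above the product side than the forecaster expected. As for the number of stages, the blind forecast that the path would run in one stage holds: the path runs in one stage.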